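We start at the reactant end of the path, where every bond stands as drawn, and we write the whole step on the board: `CC[C:2](/[CH:4]=[N:6]/c1ccccc1)=[N+:3]=[N-:5]>>CC[c:2]1[cH:4][n:6](-c2ccccc2)[n:5][n:3]1`. The step drawn here, read from left to right, is a ring closure of an alpha-diazoimine to a 1,2,3-triazole.

Let us read the left side atom by atom. C2 carries the ethyl group and has two further neighbours. One is N3, the middle nitrogen of the diazo unit, with N5 at its terminus. The other is C4, which bears one hydrogen and a double bond to N6. N6 carries the phenyl group. The formal charges are plus on N3 and minus on N5.

Now the right side. The same atoms stand in one ring, and the product carries no formal charge. The ring has five atoms, two carbons and three nitrogens. The ethyl group stays on C2, the phenyl group stays on N6, and the hydrogen stays on C4. C2 stays joined to N3, and N3 stays joined to N5. In the drawing nothing breaks. Exactly one new bond appears: N6-N5 forms and closes the ring. In the ring as drawn, C4-C2 rises to a double bond, and N6-C4 and C2-N3 each drop to a single bond.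

We need two conventions on the board before we follow the path. For the energies, here the level is B3LYP-D3(BJ)/def2-SVP in the gas phase, energies are told in electronic energy and a barrier is measured from the minimum at the reactant end of the path, save where something else is named. For the bonds, the bond orders are of Wiberg's kind, in the IAO basis.

The atoms to watch are N6 and N5. Once 1% of the stretch of the path in which the bonds change lies behind, the electronic energy at B3LYP-D3(BJ)/def2-SVP in the gas phase has come to 5.4 kcal/mol above the minimum at the reactant end of the path; N6-N5 measures 2.64 Å (bond order 0.13).

Where does the transition state lie? The transition state comes at 29% of the stretch of the path in which the bonds change.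

How high is the barrier on the way to the new ring? The calculation gives a barrier that comes to 6.9 kcal/mol above the minimum at the reactant end of the path, in electronic energy at B3LYP-D3(BJ)/def2-SVP in the gas phase, and beside it stands a barrier that comes to 9.0 kcal/mol above the minimum at the reactant end of the path, in electronic energy at ωB97M-V/def2-TZVP//B3LYP-D3(BJ)/def2-SVP in the gas phase.

How far has the bond change come at that transition state? Judged by how far the bond change has come at the transition state, 19% (under 40% early, over 60% late), the transition state is early; the per cent of the stretch says where it lies on the way, which is another measure.

As for the course of the path, the path runs in two stages through a single transition state, with no minimum between them.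

Where along the stretch does the new bond reach the midpoint of its change? N6-N5 has made half of its change by 62% of the stretch of the path in which the bonds change.

We stay with N6 and N5 on the other side of the transition state. Once 99% of the stretch of the path in which the bonds change lies behind, the electronic energy at B3LYP-D3(BJ)/def2-SVP in the gas phase has come to 13.0 kcal/mol below the minimum at the reactant end of the path; N6-N5 measures 1.43 Å (bond order 1.15).

From the point at 99% of that stretch the energy has 7.8 kcal/mol yet to fall to the minimum at the product end of the path. The step as a whole comes out with a reaction energy of -20.8 kcal/mol between the minima at the two ends of the path, in electronic energy at B3LYP-D3(BJ)/def2-SVP in the gas phase.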